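`C[N+:2](=[CH2:3])[N-:9]C(=O)c1ccccc1.C[C:1]#[CH:7]`

Groups at the reacting atoms, as drawn: a methyl on N2, a benzoyl on N9, a methyl on C1, and only hydrogen on C3 and C7, in `C[N+:2](=[CH2:3])[N-:9]C(=O)c1ccccc1.C[C:1]#[CH:7]>>C[N:2]1[CH2:3][C:1](C)=[CH:7][N:9]1C(=O)c1ccccc1`. As drawn, from left to right, this step is a 1,3-dipolar cycloaddition of an azomethine imine to an alkyne.

The left-hand molecule, `[CH2:3]=[N+:2](C)[N-:9]C(=O)c1ccccc1`, has its three-atom reacting unit in the order C3, N2, N9. C3 is a methylene end, double-bonded to N2. N2 is the middle atom and holds the formal positive charge. N9 holds the formal negative charge, and the carbonyl carbon of its benzoyl group is bonded straight to it, with an unsubstituted phenyl ring on the other side of that carbonyl. The right-hand molecule, `[CH:7]#[C:1]C`, is propyne: C1 is the internal alkyne carbon, C7 the terminal one, and the triple bond runs between them.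

Two bonds form. C3-C1 joins the methylene end to the methyl-bearing alkyne carbon, and N9-C7 joins the benzoyl-bearing nitrogen to the terminal alkyne carbon. C3-N2 drops to a single bond. The product, `C[C:1]1=[CH:7][N:9](C(=O)c2ccccc2)[N:2](C)[CH2:3]1`, has a new five-membered ring and no formal charges. C1-C7 is the ring's one carbon-carbon double bond, C3 is now a ring methylene, and N2 and N9 are both neutral, each with three single bonds.

Gas phase, electronic energies, barriers from the separated molecules; the geometries come from B3LYP-D3(BJ)/def2-SVP. At B3LYP/def2-SVP this step's barrier is 17.8 kcal/mol, at B3LYP-D3(BJ)/def2-SVP 10.0 kcal/mol: a move by -7.8 kcal/mol. For that change the class's median is -7.6 kcal/mol over 54 steps computed alike; eight of ten lie between -9.3 kcal/mol and -6.8 kcal/mol; this step lies inside that span. For a next step computed alike expect the barrier at B3LYP-D3(BJ)/def2-SVP within 1.7 kcal/mol of its barrier at B3LYP/def2-SVP plus the class's median: of the steps counted, eight of ten or more bear that out. If nothing is added, this step's barrier at B3LYP/def2-SVP is 7.8 kcal/mol off the one at B3LYP-D3(BJ)/def2-SVP; the sum with the median, 10.2 kcal/mol, is 0.2 kcal/mol off, within the allowance. This step does not belong to the 54 steps counted.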